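Which bonds have to be made and broken in `c1cc([C:8]#[N+:3][N-:4][CH:6]=[CH2:7])ccn1>>c1cc([C:8]2=[N:3][N:4]=[CH:6][CH2:7]2)ccn1`, and what does each reacting atom carry on either side?

No bond is broken outright, and the one bond to be made is C8-C7. C8-N3 drops to a double bond, C6-C7 drops to a single bond, and N4-C6 rises to a double bond.

As drawn, from left to right, this step is a 1,5-electrocyclisation of an N-vinyl nitrile imine.

Take the reactant along its chain, from one end to the other. C8 carries a pyridine ring, attached at the ring carbon opposite the ring nitrogen, and C8 bears no hydrogen. C8 is triply bonded to N3, which bears a formal positive charge. N3 is singly bonded to N4, which bears a formal negative charge. N4 is singly bonded to C6. C6 bears one hydrogen and is doubly bonded to C7, the methylene end of the vinyl group, with its two hydrogens. The open chain therefore runs C8, N3, N4, C6, C7, and its two ends are C8 and C7. The pyridine ring stands on the C8 end, and hydrogens alone stand on the C7 end.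

Now the changes, one bond at a time. C7 reaches C8, and the new bond C8-C7 closes the chain. C8-N3 drops from a triple to a double bond. C6-C7 drops to a single bond. N4-C6 rises to a double bond. The line between N3 and N4 is drawn single on both sides of the arrow, and the pyridine ring is drawn the same on both sides.

The product holds a new five-membered ring of C8, N3, N4, C6 and C7, with the pyridine ring on C8 and two hydrogens on C7, and every atom in it is drawn uncharged.

B3LYP-D3(BJ)/def2-SVP, gas phase, for energies, geometries and harmonic frequencies alike; in this class one molecule passes through the saddle point, and both barriers count from the reactant at its lowest located minimum.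

Zero-point energy is what a molecule's vibrations keep at absolute zero; a barrier takes in its change from starting point to saddle point.

The barrier goes from 18.5 kcal/mol in electronic energy to 17.9 kcal/mol with zero-point energy: by -0.6 kcal/mol.

Over 99 counted reactions of the class: a median of -0.7 kcal/mol, -0.8 kcal/mol to -0.5 kcal/mol for four in five.

Taking 0.7 kcal/mol off the electronic barrier of each of these reactions gave the one with zero-point energy to within 0.2 kcal/mol in at least four cases in five: the margin to keep.

Here: 18.5 kcal/mol less 0.7 kcal/mol leaves 17.8 kcal/mol, against 17.9 kcal/mol computed: 0.1 kcal/mol apart, inside the margin.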